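Exam question: follow the step `Fc1ccc([N:8]=[N+:6]=[N-:1])cc1.C[C:9](CC#N)=[CH2:4]>>C[C@:9]1(CC#N)[N:1]=[N:6][N:8](c2ccc(F)cc2)[CH2:4]1` from the reactant end to the product end, and state how high its barrier is and where its transition state lies.

The ring in which the bonds change has five atoms: N8, N6, N1, C9 and C4. Three of them come from `[N-:1]=[N+:6]=[N:8]c1ccc(F)cc1`, as the chain N8, N6, N1, in which N8 carries the fluorophenyl ring, N6 bears the formal positive charge and N1 bears the formal negative charge. The other two come from `[CH2:4]=[C:9](C)CC#N`, where C4 is the methylene end of the carbon-carbon double bond and C9 is its other end, carrying a methyl group and a cyanomethyl group. The product `C[C@@:9]1(CC#N)[CH2:4][N:8](c2ccc(F)cc2)[N:6]=[N:1]1` holds a five-membered ring with three nitrogen atoms in a row and two carbon atoms, and it carries no formal charges. Two bonds form: N8-C4 joins the nitrogen bearing the fluorophenyl ring to the methylene carbon, and N1-C9 joins the terminal nitrogen to the carbon with the two substituents. In the drawing, C4-C9 drops to a single bond, and N8-N6 drops to a single bond as well.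

The step drawn here, read from left to right, is a 1,3-dipolar cycloaddition of an azide to an alkene.

For the numbers that come next, unless something else is named, an energy here is an electronic energy at B3LYP-D3(BJ)/def2-SVP in the gas phase and a barrier is counted from the complex of the two partners. In the same way, by bond order is meant the Wiberg bond order in the IAO basis, by charge the IAO charge.

The bonds to watch are N8-C4 and N1-C9. At 4% of the stretch of the path in which the bonds change, the electronic energy at B3LYP-D3(BJ)/def2-SVP in the gas phase is 11.6 kcal/mol above the complex of the two partners, with N8-C4 at 2.48 Å (bond order 0.06), N1-C9 at 2.56 Å (0.05).

How high is the barrier? In the calculation this step has a barrier that comes to 21.0 kcal/mol in electronic energy above the complex of the two partners at B3LYP-D3(BJ)/def2-SVP in the gas phase. Alongside it stands a barrier that comes to 25.1 kcal/mol in electronic energy above the complex of the two partners at ωB97M-V/def2-TZVP//B3LYP-D3(BJ)/def2-SVP in the gas phase.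

Where on the path does the transition state lie? 43% of the stretch of the path in which the bonds change lies before the transition state.

How far have the two forming bonds come there? Early or late is judged here by the bond orders: on average the two forming bonds have come 36% of their way at the transition state (early under 40%, late over 60%), which makes it early; the place on the way, in per cent of the stretch, is a second measure.

The path has a single stage.

The pairs to look at again are N8 with C4 and N1 with C9. At 96% of the stretch of the path in which the bonds change, the electronic energy at B3LYP-D3(BJ)/def2-SVP in the gas phase is 9.0 kcal/mol below the complex of the two partners, with N8-C4 at 1.60 Å (bond order 0.90), N1-C9 at 1.60 Å (0.89).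

The point at 96% of that stretch is not the path's end: its energy stands 11.3 kcal/mol above the minimum at the product end of the path. For the whole step the calculation gives a -20.3 kcal/mol reaction energy in electronic energy between the minima at the two ends of the path at B3LYP-D3(BJ)/def2-SVP in the gas phase.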